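Question: follow the step `C[C@H:4]1[C:3](=O)[O:1][CH2:5][CH:6]=[C:9]1C(F)(F)F>>C/[CH:4]=[C:9](\C(F)(F)F)[CH:6]=[CH2:5].O=[C:3]=[O:1]` along its path, and say how high its barrier is, where its transition state lies and whether the two bonds that break change together or one after the other.

Answer: begin with the structures. The reactant holds a ring of six members, one oxygen and five carbons. C4 carries a methyl group and a hydrogen, and it stands between C3 and C9. C3 is the carbonyl carbon of the ester group, and O1 is the ring oxygen of that group. O1 leads on to the methylene carbon C5, and C5 to C6. C6 is joined by a double bond to C9, which carries the trifluoromethyl group.

The step drawn here, read from left to right, is a retro-hetero-Diels-Alder loss of carbon dioxide from a 3,6-dihydro-2-pyranone to a diene.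

Comparing the two sides of the arrow, two bonds break: C4-C3 and C5-O1. Four others change as drawn: C4-C9 rises to a double bond, C6-C5 rises to a double bond, O1-C3 rises to a double bond, and C9-C6 drops to a single bond. C3 leaves with its two oxygens as carbon dioxide. C4, C9, C6 and C5 remain as a chain of four carbons, with the methyl group on C4 and the trifluoromethyl group on C9.

Three things are open. How high is the barrier? Where on the path does the transition state lie? Do C4-C3 and C5-O1 change together or one after the other?

From here on, energies are given in electronic energy at B3LYP-D3(BJ)/def2-SVP in the gas phase, unless something else is named, and a barrier is counted from the minimum at the reactant end of the path. Also, by bond order is meant the Wiberg bond order in the IAO basis.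

What to look at along the path is the pair of ring bonds that break, one on each side of the ester group: C4-C3 at its carbonyl carbon and C5-O1 at its oxygen. 23% into the stretch of the path in which the bonds change, the electronic energy at B3LYP-D3(BJ)/def2-SVP in the gas phase stands at 28.1 kcal/mol above the minimum at the reactant end of the path; C4-C3 is 1.61 Å long (bond order 0.86), C5-O1 is 1.85 Å long (0.72).

The next place to look is the top of the climb, at the same two bonds. 51% into that stretch the energy stands at 42.1 kcal/mol; C4-C3 is 1.86 Å long (bond order 0.53), C5-O1 is 2.10 Å long (0.32).

At 51% of that stretch the path is not yet at its end: the energy there lies 42.6 kcal/mol above the minimum at the product end of the path. The step has a -0.5 kcal/mol reaction energy in electronic energy between the minima at the two ends of the path at B3LYP-D3(BJ)/def2-SVP in the gas phase.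

How high is the barrier of the step? The calculation gives a 42.1 kcal/mol barrier in electronic energy above the minimum at the reactant end of the path at B3LYP-D3(BJ)/def2-SVP in the gas phase. Beside it stands a 48.4 kcal/mol barrier in electronic energy above the minimum at the reactant end of the path at ωB97M-V/def2-TZVP//B3LYP-D3(BJ)/def2-SVP in the gas phase.

Where does the transition state lie? The transition state comes at 51% of the stretch of the path in which the bonds change, and judged by how far the bond changes have come, the transition state is central.

Now the course of the bond changes. As for the path as a whole, the path has a single stage. For the two bonds that break, C5-O1 reaches half of its change at 42% of the stretch of the path in which the bonds change, and C4-C3 reaches half of its change at 55% of that stretch. C5-O1 is further along than C4-C3 at the transition state.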